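`FC(F)[C:9](=[CH2:4])[CH2:6][S:3][C:7]#[N:1]`

Notes to self: read the drawing before anything else. C6 is a methylene carbon that carries S3, and S3 carries the cyano group, with C7 triple-bonded to N1. C6 is also attached to C9. C9 bears a difluoromethyl group and is double-bonded to C4, a methylene end with two hydrogens and nothing else on it. So N1 and C4 are the two ends of one chain: N1, C7, S3, C6, C9, C4, six atoms. The reaction as drawn: `FC(F)[C:9](=[CH2:4])[CH2:6][S:3][C:7]#[N:1]>>FC(F)[C:9]([CH2:4][N:1]=[C:7]=[S:3])=[CH2:6]`.

As drawn, from left to right, this step is a [3,3]-sigmatropic rearrangement of an allylic cyanate or thiocyanate to an isocyanate or isothiocyanate.

Read across the arrow. N1-C4 forms, joining the two ends of that chain, and S3-C6 breaks. C6-C9 rises to a double bond and C9-C4 drops to a single bond. C7-S3 rises to a double bond, and N1-C7 is drawn double on the right where it is drawn triple on the left. The difluoromethyl group stays on C9 on both sides of the arrow. In the calculation the reacting atoms form a ring of six atoms at the transition state. The drawing leaves two bonds to watch, N1-C4 and S3-C6. The structures stop there, and the rest comes from the calculation.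

Conventions for these notes: unless something else is named, an energy here is an electronic energy at B3LYP-D3(BJ)/def2-SVP in the gas phase, and a barrier is counted from the minimum at the reactant end of the path. Also, the bond orders are of Wiberg's kind, in the IAO basis. The path has a single stage.

Look at N1 and C4, and at S3 and C6. The point at 26% of the stretch of the path in which the bonds change has an electronic energy at B3LYP-D3(BJ)/def2-SVP in the gas phase of 15.4 kcal/mol above the minimum at the reactant end of the path, with 2.41 Å for N1-C4 (bond order 0.12), 2.31 Å for S3-C6 (0.61).

Where does the transition state lie? The transition state lies at 46% of the stretch of the path in which the bonds change. The two forming and breaking bonds have made 47% of their change in bond order at the transition state, on average: by that measure (under 40% early, over 60% late) it is central; where it lies on the way, in per cent of the stretch, is another measure.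

How high is it? The climb comes out as a barrier above the minimum at the reactant end of the path, in electronic energy at B3LYP-D3(BJ)/def2-SVP in the gas phase that comes to 18.9 kcal/mol. Beside it stands a barrier above the minimum at the reactant end of the path, in electronic energy at ωB97M-V/def2-TZVP//B3LYP-D3(BJ)/def2-SVP in the gas phase that comes to 26.7 kcal/mol.

Do N1-C4 and S3-C6 change together or one after the other? Along the path N1-C4 lags behind S3-C6. In numbers, S3-C6 has made half of its change by 37% of the stretch of the path in which the bonds change, and N1-C4 has made half of its change by 57% of that stretch.

Once more the atoms to look at are N1 and C4, then S3 and C6. The point at 75% of the stretch of the path in which the bonds change has an electronic energy at B3LYP-D3(BJ)/def2-SVP in the gas phase of 7.0 kcal/mol above the minimum at the reactant end of the path, with 1.59 Å for N1-C4 (bond order 0.82), 2.81 Å for S3-C6 (0.08).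

At 75% of that stretch the path is not yet at its end: the energy there lies 18.2 kcal/mol above the minimum at the product end of the path. Over the whole step the calculation gives a reaction energy between the minima at the two ends of the path, in electronic energy at B3LYP-D3(BJ)/def2-SVP in the gas phase that comes to -11.2 kcal/mol. B3LYP-D3(BJ)/def2-SVP puts this step's reaction energy too low: on the same geometries ωB97M-V/def2-TZVP gives -3.3 kcal/mol.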